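`C[B:9](C)[C@H:6]1[CH:5]=[CH:2][CH:3]=[C:7]1c1cccc(C#N)c1`

In the reactant, the ring carbon C6 carries a hydrogen and the boron atom B9, and B9 bears two methyl groups. On one side of C6 stands C7, which carries a phenyl ring with a cyano group in the meta position. On the other side stands C5, which carries a hydrogen. The reactant's ring holds five carbon atoms. The reaction as drawn is `C[B:9](C)[C@H:6]1[CH:5]=[CH:2][CH:3]=[C:7]1c1cccc(C#N)c1>>C[B:9](C)[C@@H:5]1[CH:6]=[C:7](c2cccc(C#N)c2)[CH:3]=[CH:2]1`. Comparing the two sides, B9-C6 breaks and the new bond B9-C5 forms. In the same drawing, C6-C7 rises to a double bond and C2-C3 rises to a double bond, while C5-C2 drops to a single bond and C3-C7 drops to a single bond. The step drawn here, read from left to right, is a [1,5]-sigmatropic shift of a boryl group around a cyclopentadiene ring.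

How high is the saddle point on this path? From which point is its height counted? How far does the figure move when the same geometries are treated with other methods, or placed in a continuum medium? And where do the two ends lie relative to each other?

A convention comes first: unless something else is named, an energy here is an electronic energy at ωB97M-V/def2-TZVP on geometries from B3LYP-D3(BJ)/def2-SVP in the gas phase, and a barrier is counted from the reactant at its lowest located minimum. The passage of B9 from C6 to C5 meets a 4.1 kcal/mol barrier in electronic energy above the reactant at its lowest located minimum at ωB97M-V/def2-TZVP//B3LYP-D3(BJ)/def2-SVP in the gas phase.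

The path also has an end of its own on the reactant side, and the count may start there. That second starting point yields a 4.0 kcal/mol barrier in electronic energy above the minimum at the reactant end of the path at ωB97M-V/def2-TZVP//B3LYP-D3(BJ)/def2-SVP in the gas phase.

The structures can now stay fixed while the electronic method changes. The barrier in electronic energy above the reactant at its lowest located minimum in the gas phase, always with the saddle point and the minima on both sides as optimised at B3LYP-D3(BJ)/def2-SVP, comes to 5.3 kcal/mol at B3LYP-D3(BJ)/def2-SVP, 5.3 kcal/mol at B3LYP-D3(BJ)/6-31G(d), 2.3 kcal/mol at PBE0-D3(BJ)/def2-SVP, 5.0 kcal/mol at ωB97X-D/def2-TZVP and 4.1 kcal/mol at ωB97M-V/def2-TZVP. Each of these figures can then be compared with the method that produced the geometries. Changing the basis set alone gives the first comparison. Set against B3LYP-D3(BJ)/def2-SVP, B3LYP-D3(BJ)/6-31G(d)//B3LYP-D3(BJ)/def2-SVP moves the barrier, counted from the reactant at its lowest located minimum, by 0.0 kcal/mol, which counts as about the same, both in electronic energy in the gas phase. Keeping the basis set and changing the functional gives the next one. Set against B3LYP-D3(BJ)/def2-SVP, PBE0-D3(BJ)/def2-SVP//B3LYP-D3(BJ)/def2-SVP lowers the barrier, counted from the reactant at its lowest located minimum, by 3.0 kcal/mol, both in electronic energy in the gas phase. Changing functional and basis set at once gives the third. Set against B3LYP-D3(BJ)/def2-SVP, ωB97X-D/def2-TZVP//B3LYP-D3(BJ)/def2-SVP moves the barrier, counted from the reactant at its lowest located minimum, by 0.3 kcal/mol, which counts as about the same, both in electronic energy in the gas phase.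

The surrounding medium comes last, treated as a continuum with two models. Going from the gas phase to a conductor-like polarizable continuum model of acetonitrile at B3LYP-D3(BJ)/def2-SVP, in electronic energy, moves the barrier, counted from the reactant at its lowest located minimum, by 0.1 kcal/mol, which counts as about the same; going from the gas phase to the SMD (solvation model based on density) continuum model of acetonitrile at B3LYP-D3(BJ)/def2-SVP, in electronic energy, moves the barrier, counted from the reactant at its lowest located minimum, by 0.2 kcal/mol, which counts as about the same. The second solvent receives the same two treatments. Going from the gas phase to a conductor-like polarizable continuum model of toluene at B3LYP-D3(BJ)/def2-SVP, in electronic energy, moves the barrier, counted from the reactant at its lowest located minimum, by 0.1 kcal/mol, which counts as about the same; going from the gas phase to the SMD (solvation model based on density) continuum model of toluene at B3LYP-D3(BJ)/def2-SVP, in electronic energy, moves the barrier, counted from the reactant at its lowest located minimum, by 0.0 kcal/mol, which counts as about the same.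

Where does the step lead? The step has a 1.5 kcal/mol reaction energy in electronic energy between the minima at the two ends of the path at ωB97M-V/def2-TZVP//B3LYP-D3(BJ)/def2-SVP in the gas phase. It also has a 2.4 kcal/mol reaction energy in electronic energy between the minima at the two ends of the path at B3LYP-D3(BJ)/def2-SVP in the gas phase.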